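The forecaster could see the drawn structures, the bonds that change, the level and the medium. It could see no number of the calculation. The reaction as drawn is `[H]/N=[C:9]([C:7](=O)O)\[CH:3]=[CH:8]/C>>C[CH:8]([C:7](=O)O)[CH:3]=[C:9]=N`.

On the left the carboxyl carbon C7 sits on the imine carbon C9, and C9 is bonded through C3 to C8, the alkene carbon that carries the methyl group. On the right C7 sits on C8, which carries both the methyl group and the carboxyl group, and C3, C9 and the nitrogen form a cumulated chain. So C7-C9 breaks and C7-C8 forms. C9-C3 rises to a double bond and C3-C8 drops to a single bond.

How high should such a shift climb? The forecaster pictured the carboxyl group travelling across the frame of C9, C3 and C8 with partial bonds to both ends. It reasoned that a suprafacial shift of a carbon group with retention would be disfavoured by orbital symmetry. It argued that a carboxyl carbon could not invert to relieve that. The forecaster thought that the carbonyl and the imine nitrogen might give some relief, but it judged that neither would change the basic picture. It expected a barrier above those of allowed pericyclic steps.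

What should the transition state look like? The forecaster reasoned that the product would lose the conjugation of the starting imine and acid. It expected the step to be uphill for that reason, and it concluded that the transition state should be late. The forecaster pictured both partial bonds as long. It expected the forming C7-C8 to be the shorter of the two, with the breaking C7-C9 stretched slightly beyond it.

How high is the climb in the calculation? For the energies, the level is ωB97M-V/def2-TZVP//B3LYP-D3(BJ)/def2-SVP in the gas phase and the energies are given in electronic energy, unless something else is named; a barrier is counted from the minimum at the reactant end of the path. The path has a single stage. The calculation arrives at a barrier of 90.0 kcal/mol in electronic energy above the minimum at the reactant end of the path at ωB97M-V/def2-TZVP//B3LYP-D3(BJ)/def2-SVP in the gas phase. The blind forecast of 55.0 kcal/mol for the barrier in electronic energy above the minimum at the reactant end of the path at ωB97M-V/def2-TZVP//B3LYP-D3(BJ)/def2-SVP in the gas phase lies 35.0 kcal/mol under the calculated value. The step itself closes with a reaction energy in electronic energy between the minima at the two ends of the path at ωB97M-V/def2-TZVP//B3LYP-D3(BJ)/def2-SVP in the gas phase that comes to 3.0 kcal/mol.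

Where do the two partial bonds stand? Take the bond that breaks: the optimised structures hold a C7-C9 distance of 1.52 Å at the reactant end of the path and a C7-C9 distance of 1.91 Å at the transition state. The forecast of 2.15 Å for C7-C9 is 0.24 Å longer than the calculated value. Take the bond that is made: the structures hold a C7-C8 distance of 1.52 Å at the product end of the path and a C7-C8 distance of 2.07 Å at the transition state. The forecast of 2.05 Å for C7-C8 is 0.02 Å shorter than the calculated value and counts as a hit. Set side by side, C7-C9 at the transition state, 1.91 Å, is shorter than C7-C8, 2.07 Å. The forecast that the forming C7-C8 would be the shorter of the two does not hold.

What happens to the charge on the reacting carbons? By bond order is meant the Wiberg bond order in the IAO basis, by charge the IAO charge, at B3LYP-D3(BJ)/def2-SVP. The migrating carbon C7 carries 0.51 e on C7 at the reactant end of the path and 0.42 e on C7 at the transition state. C9 carries 0.12 e on C9 at the reactant end of the path and 0.16 e on C9 at the transition state. C8 carries -0.08 e on C8 at the reactant end of the path and -0.04 e on C8 at the transition state.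

What is the motion across the top of the path? The transition state has a single imaginary frequency of 939i cm-1. C7-C8 makes up 42% of the stretching of the two forming and breaking bonds in the imaginary mode, and C7-C9 makes up 58% of the stretching of the two forming and breaking bonds in the imaginary mode.

How far have the bonds come? The calculation shows C7-C8 with a bond order of 0.40 at the transition state and C7-C9 with a bond order of 0.46. The frame between them has C9-C3 with a bond order of 1.50 and C3-C8 with a bond order of 1.30. C7-C8 stands at 42% of its change in bond order, and C7-C9 stands at 50% of its change in bond order. On average the two forming and breaking bonds stand at 46% of their change in bond order. The blind forecast that the transition state would be late does not hold: this is a central transition state.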